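How high is the barrier for the rearrangement of `[CH2:3]=[CH:5][CH2:8][O:6][c:13]1[cH:11][cH:12][c:10](-c2cccc(Cl)c2)[cH:1][cH:2]1` into `C=CC[C@H]1C=C(c2cccc(Cl)c2)C=CC1=O`, how long are the forming and breaking bonds at the transition state, and where does that transition state lie on the path?

On seeing the structures the forecaster thought of a concerted shift in which the allyl group would pass from O6 to C11. The drawn structures name the atoms. O6 stands on C13, C8 is the methylene end of the allyl group attached to O6, C3 is the far end of that group, and C11 is a ring carbon next to C13. C11-C3 forms and O6-C8 breaks. C13-O6 rises to a double bond, C8-C5 rises to a double bond, and C5-C3 drops to a single bond. In the ring, C12-C10 and C1-C2 gain double-bond character, while C11-C13 and C11-C12 drop to single bonds. The chlorophenyl group stays on C10, across the ring from C13.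

The forecaster reasoned that the barrier would be set by the loss of the aromatic ring on the way to the dienone. It expected the chlorophenyl group on C10 to leave the barrier near that of the parent allyl phenyl ether, since that group would be remote from C11. The forecaster assumed that the chlorine would deplete the ring only slightly. It pictured a loose transition state in which the breaking bond would be stretched and the forming bond would be incomplete. The forecaster reasoned that a less stable product would shift the transition state toward the product side. It concluded that incomplete bond formation would leave the transition state central.

In the calculation, six of the labelled atoms form a ring at the transition state, and the shape of that ring is a chair. For the height of the step, the level is ωB97M-V/def2-TZVP//B3LYP-D3(BJ)/def2-SVP in the gas phase and the energies are given in electronic energy, unless something else is named; a barrier is counted from the minimum at the reactant end of the path. The step as a whole carries a reaction energy in electronic energy between the minima at the two ends of the path at ωB97M-V/def2-TZVP//B3LYP-D3(BJ)/def2-SVP in the gas phase that comes to 11.1 kcal/mol. The climb to the transition state comes out as a 40.1 kcal/mol barrier in electronic energy above the minimum at the reactant end of the path at ωB97M-V/def2-TZVP//B3LYP-D3(BJ)/def2-SVP in the gas phase. The blind forecast of 31.5 kcal/mol for the barrier in electronic energy above the minimum at the reactant end of the path at ωB97M-V/def2-TZVP//B3LYP-D3(BJ)/def2-SVP in the gas phase lies 8.6 kcal/mol under the calculated value.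

The carbon-carbon contact shows a C11-C3 distance of 1.57 Å at the product end of the path and a C11-C3 distance of 2.21 Å at the transition state. The forecast of 2.22 Å for C11-C3 is 0.01 Å longer than the calculated value and counts as a hit. The carbon-oxygen bond shows an O6-C8 distance of 1.42 Å at the reactant end of the path and an O6-C8 distance of 2.15 Å at the transition state. The forecast of 2.08 Å for O6-C8 is 0.07 Å shorter than the calculated value and counts as a hit.

The look of the transition state comes next, and here the bond orders are of Wiberg's kind, in the IAO basis and the charges are IAO charges, at B3LYP-D3(BJ)/def2-SVP. The oxygen carries a charge of -0.33 e on O6 at the reactant end of the path and a charge of -0.45 e on O6 at the transition state. Its former partner has a charge of -0.04 e on C8 at the reactant end of the path and a charge of -0.15 e on C8 at the transition state. The two carbons of the new contact have, for the allyl end, a charge of -0.29 e on C3 at the reactant end of the path and a charge of -0.20 e on C3 at the transition state. The ring end has a charge of -0.17 e on C11 at the reactant end of the path and a charge of -0.15 e on C11 at the transition state.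

Along the six-membered array the calculation has a bond order of 1.46 for C13-O6, a bond order of 1.52 for C8-C5 and a bond order of 1.42 for C5-C3. In the ring of the ether it has a bond order of 1.16 for C11-C13, a bond order of 1.28 for C11-C12 and a bond order of 1.51 for C12-C10, along with a bond order of 1.62 for C1-C2 on the far side. The two central bonds stand at a bond order of 0.36 for C11-C3 and a bond order of 0.28 for O6-C8. C11-C3 stands at 39% of its change in bond order, and O6-C8 stands at 71% of its change in bond order. O6-C8 is further along than C11-C3 at the transition state. The two forming and breaking bonds have made 55% of their change in bond order on average at the transition state, with a synchronicity of 0.71 at the transition state. The blind forecast that the transition state would be central holds: the transition state is central.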